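Both paths start from the same two molecules, `Clc1ccc([CH:4]=[N+:7]=[N-:1])cc1` and `CS[C:3]#[C:9]C`. What can be read off them with certainty? In the first, C4 carries the chlorophenyl ring and one hydrogen, and it heads a chain of three atoms: C4, N7 and N1. In the second, a triple bond joins C3, which carries the methylthio group, to C9, which carries the methyl group. Each end of the chain takes one carbon of that triple bond, and a ring of five atoms closes. In either product C4-N7 drops to a single bond, and the triple bond between C3 and C9 has become a double bond.

So far the two paths share everything. The two alkyne carbons bear different groups, though, so what has to be settled is which chain end meets which carbon. The methylthio-bearing carbon at nitrogen path runs `Clc1ccc([CH:4]=[N+:7]=[N-:1])cc1.CS[C:3]#[C:9]C>>CS[C:3]1=[C:9](C)[C@H:4](c2ccc(Cl)cc2)[N:7]=[N:1]1`. Here C4-C9 forms and N1-C3 forms, and the product is `CSC1=C(C)[C@H](c2ccc(Cl)cc2)N=N1`. The methylthio-bearing carbon at carbon path runs `Clc1ccc([CH:4]=[N+:7]=[N-:1])cc1.CS[C:3]#[C:9]C>>CS[C:3]1=[C:9](C)[N:1]=[N:7][C@H:4]1c1ccc(Cl)cc1`. Here C4-C3 forms and N1-C9 forms, and the product is `CSC1=C(C)N=N[C@H]1c1ccc(Cl)cc1`.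

The drawings settle nothing beyond this. How far has each path come at its transition state? How high is each barrier? And can the two transition states be told apart by any number at all?

Take the methylthio-bearing carbon at nitrogen path. At its transition state the reacting atoms form a ring of five atoms, and the question is how long the two new bonds are at that point. The optimised structure has C4-C9 at 2.23 Å and N1-C3 at 2.31 Å at the transition state of the methylthio-bearing carbon at nitrogen path. A distance is one measure of progress, and the change in bond order is another. By bond order is meant the Wiberg bond order in the IAO basis, at B3LYP-D3(BJ)/def2-SVP. On that measure, on average the two forming bonds stand at 27% of their change in bond order at the transition state of the methylthio-bearing carbon at nitrogen path.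

Does the rival path look any different at the same point? Its reacting atoms also form a ring of five atoms, and its optimised structure has C4-C3 at 2.29 Å and N1-C9 at 2.24 Å at the transition state of the methylthio-bearing carbon at carbon path. In bond order, on average the two forming bonds stand at 26% of their change in bond order.

Geometry alone is silent on height, and the energies need their convention stated. Here the level is ωB97M-V/def2-TZVP//B3LYP-D3(BJ)/def2-SVP in the gas phase, energies are told in electronic energy and a barrier is measured from the separated molecules, save where something else is named. Counted that way, the barrier in electronic energy above the separated molecules at ωB97M-V/def2-TZVP//B3LYP-D3(BJ)/def2-SVP in the gas phase on the methylthio-bearing carbon at nitrogen path, 15.8 kcal/mol, and that on the methylthio-bearing carbon at carbon path, 15.6 kcal/mol, are about the same. What gap is left between the two? The barrier in electronic energy above the separated molecules at ωB97M-V/def2-TZVP//B3LYP-D3(BJ)/def2-SVP in the gas phase of the methylthio-bearing carbon at carbon path and that of the methylthio-bearing carbon at nitrogen path lie 0.2 kcal/mol apart, which counts as about the same. Can one path be named ahead of the other on that evidence? The methylthio-bearing carbon at carbon path and the methylthio-bearing carbon at nitrogen path lie too close to name a winner.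

What, then, can be said of the transition states side by side? A sceptic checks one question at a time. Has either path made a different share of its bonding at the saddle point? The mean share of their change in bond order that the two forming bonds have made at the transition state of the methylthio-bearing carbon at nitrogen path, 27%, and that at the transition state of the methylthio-bearing carbon at carbon path, 26%, are about the same. Where do the transition states stand along their paths? The transition state is early in both paths. How evenly do the two new bonds grow within each path? The calculation finds that the synchronicity at the transition state of the methylthio-bearing carbon at nitrogen path, 0.86, is smaller than that at the transition state of the methylthio-bearing carbon at carbon path, 0.94.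

Once the rings have closed, what separates the two products? The reaction energy in electronic energy between the separate, relaxed molecules of the two sides at ωB97M-V/def2-TZVP//B3LYP-D3(BJ)/def2-SVP in the gas phase on the methylthio-bearing carbon at carbon path, -54.6 kcal/mol, is lower than that on the methylthio-bearing carbon at nitrogen path, -53.2 kcal/mol.

One check remains: how do the barriers look at the level used for the geometry? The barrier in electronic energy above the separated molecules at B3LYP-D3(BJ)/def2-SVP in the gas phase on the methylthio-bearing carbon at nitrogen path, 12.5 kcal/mol, and that on the methylthio-bearing carbon at carbon path, 11.9 kcal/mol, are about the same.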